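`CC1(C)C[C@H:5]2[N:7]=[N:3][C@@H:6]1[CH:8]=[N:1]2>>CC1(C)C[CH:5]=[N:1][CH:8]=[CH:6]1.[N:3]#[N:7]`

`C[C@@]1(S(C)(=O)=O)C[C@@H:5]2[N:7]=[N:3][C@H:6]1[CH:8]=[N:1]2>>C[C@@]1(S(C)(=O)=O)C[CH:5]=[N:1][CH:8]=[CH:6]1.[N:3]#[N:7]`

Read from left to right, both reactions drawn here are of one class: each is a retro-Diels-Alder loss of dinitrogen from the bridged adduct of an azine and an alkene or allene.

One group separates the two structures: the methyl member carries two methyl groups on its quaternary ring carbon, whereas the methylsulfonyl member carries one methyl group and one methylsulfonyl group on that carbon. Each reactant is a bridged bicycle with bridgeheads C5 and C6. Three two-atom bridges join these bridgeheads. The first is the azo unit, with N7 on C5, N3 on C6 and a double bond between the two nitrogen atoms. The second is the imine unit, with N1 on C5, C8 on C6 and a double bond between N1 and C8. The third is a carbon bridge, with a methylene group on C5 and the quaternary carbon on C6. In both members two bonds break, C6-N3 and N7-C5. N3-N7 rises to a triple bond, C6-C8 and C5-N1 each rise to a double bond, and N1-C8 drops to a single bond. The changed group stands on the quaternary carbon, directly next to C6, an atom whose bond to N3 breaks; the quaternary carbon itself keeps all four of its bonds. The products of each member are dinitrogen and a six-membered ring containing one nitrogen atom, with the substituents of the quaternary carbon still in place.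

Both members' barriers are counted from the reactant at its lowest located minimum; which barrier is the lower is said only for gaps over 1.0 kcal/mol; the energies in both media rest on the geometries optimised in the gas phase; the numbers compared are electronic energies at B3LYP-D3(BJ)/def2-SVP.

The methyl member comes to a barrier of 8.2 kcal/mol in the gas phase, the methylsulfonyl member to one of 10.2 kcal/mol: the two lie 2.0 kcal/mol apart, and the methyl member has the lower barrier.

In a conductor-like polarizable continuum model of toluene, the methyl member has a barrier of 9.3 kcal/mol and the methylsulfonyl member one of 10.4 kcal/mol: the methyl member has the lower barrier, by 1.1 kcal/mol.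

From the gas phase to the conductor-like model of toluene the methyl member's barrier moves by +1.1 kcal/mol and the methylsulfonyl member's by +0.2 kcal/mol: the gap (the methylsulfonyl member's barrier less the methyl member's) goes from +2.0 kcal/mol to +1.1 kcal/mol and so moves by 0.9 kcal/mol.

With 416 pairs of 385 reactions of this class counted, the median size of a barrier's move is 1.0 kcal/mol, that of a gap's move 0.1 kcal/mol; 0.2 kcal/mol or less is the move of eight gaps in ten; taken over the 71 pairs whose gap is called in the gas phase: the same order in the conductor-like model of toluene in 58, the other order in none, too close to call in 13; this pair is among those counted.

With a further pair of the class in view, the estimate of the gap in the conductor-like model of toluene is the gap in the gas phase, to within 0.2 kcal/mol in eight cases of ten; a single barrier is another matter: its median move, 1.0 kcal/mol, is at least twice the gap's, 0.1 kcal/mol; these numbers are on the change of medium alone, not on how true the continuum model is.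

The gap of this pair moves by 0.9 kcal/mol, which lies beyond the 0.2 kcal/mol that covers eight cases of ten; the pair's order holds: the methyl member has the lower barrier in the gas phase and in the conductor-like model of toluene.

How often such an estimate holds was counted on some computed cases of the class; for further cases it may hold less often.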